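Which bonds have to be made and broken in `O=[C:6]1[CH2:9][CH:4]=[CH:2][C@@H:7](Cc2ccccc2)[O:5]1>>O=[C:6]=[O:5].c1ccc(C/[CH:7]=[CH:2]/[CH:4]=[CH2:9])cc1`: is it only C9-C6 and C7-O5?

As drawn, from left to right, this step is a retro-hetero-Diels-Alder loss of carbon dioxide from a 3,6-dihydro-2-pyranone to a diene.

The bonds that break are C9-C6 and C7-O5. No new pair of labelled atoms becomes bonded, so the other four changes are changes of order along bonds that already exist.

Start with the reactant, `O=[C:6]1[CH2:9][CH:4]=[CH:2][C@@H:7](Cc2ccccc2)[O:5]1`, a single molecule whose six-membered ring runs C6, C9, C4, C2, C7, O5 and back to C6. C6 is a carbonyl carbon: it carries a doubly bonded oxygen outside the ring and a single bond to the ring oxygen O5, so the ring holds a cyclic ester. C9 is a methylene that links C6 to C4. C4 and C2 each bear one hydrogen and share the double bond of the ring. C7 is a stereocentre: it bears one hydrogen and a benzyl group, and it is bonded to C2 and to O5.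

Now the changes. C9-C6 breaks, which parts C6 from the carbon chain, and C7-O5 breaks, which parts O5 from C7. O5 stays on C6, and O5-C6 rises to a double bond. C6 now bears two doubly bonded oxygens and nothing else: this is carbon dioxide, `O=C=O`, a separate molecule. C9, C4, C2 and C7 stay joined as an open chain, in which C9-C4 rises to a double bond, C2-C7 rises to a double bond, and C4-C2 drops to a single bond. In the diene, `[CH2:9]=[CH:4]/[CH:2]=[CH:7]/Cc1ccccc1`, C9 is a terminal methylene, C7 bears one hydrogen and the benzyl group, and the C2-C7 double bond is drawn trans.

The geometries come from B3LYP-D3(BJ)/def2-SVP; the barriers, electronic energies in the gas phase, count from the reactant at its lowest located minimum.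

46.6 kcal/mol at M06-2X/def2-TZVP, 45.0 kcal/mol at ωB97M-V/def2-TZVP: this step's barrier moves by -1.6 kcal/mol between the two.

Over 476 steps of the class, computed alike, that change has a median of -1.4 kcal/mol; its middle eight tenths run from -1.8 kcal/mol to -0.9 kcal/mol: this step lies inside that span.

A next step of this class computed alike: its barrier at M06-2X/def2-TZVP plus the class's median, give or take 0.5 kcal/mol, is what to expect at ωB97M-V/def2-TZVP: it held in eight of ten or more of these steps.

This step's own sum, 45.2 kcal/mol, misses its barrier at ωB97M-V/def2-TZVP by 0.2 kcal/mol: within the allowance.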